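Put this step on the board and read it with me: `c1cc(-c2cc[c:7]([N:3]=[N+:8]=[N-:1])[n:9]c2)ccn1>>c1cc(-c2cc[c:7]3[n:3][n:8][n:1][n:9]3c2)ccn1`. On seeing these structures the forecaster reasoned that the azide on C7 would swing its end nitrogen N1 toward the ring nitrogen N9.

What can you read off the drawing yourself? On the left, a chain of three nitrogens, N3, N8 and N1, hangs from C7, and N9 is the ring atom next to C7. A second pyridine ring stands on the carbon para to C7. On the right, the product carries a five-membered ring fused to a six-membered one. Compare the two sides and you find N9-N1 as the one new bond, with nothing drawn as breaking. The step drawn here, read from left to right, is an azide-tetrazole ring closure.

So what should the closure cost? The forecaster reasoned that nothing would have to break, so the cost should come mainly from bending the azide and rotating it into place. The forecaster judged that the geometry would be preorganized, since N9 and C7 shared one ring. The forecaster thought the second pyridine ring would drain some density from N9, and that this would raise the barrier a little. And the shape of the saddle point? The forecaster expected the N9-N1 distance there to lie between the open reactant and the finished single bond. That would make the transition state central, roughly midway along the path.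

Now open the calculation. What does the path look like? The path has a single stage. At its top stands a saddle point with a single imaginary frequency of 269i cm-1.

One convention comes ahead of any energy: barriers are counted from the minimum at the reactant end of the path; unless something else is named they are given in electronic energy, in the gas phase, at ωB97M-V/def2-TZVP//B3LYP-D3(BJ)/def2-SVP. How high is the climb? With the saddle point and the minima on both sides kept as optimised at B3LYP-D3(BJ)/def2-SVP, the barrier in electronic energy above the minimum at the reactant end of the path in the gas phase comes to 20.9 kcal/mol at B3LYP-D3(BJ)/def2-SVP, 18.1 kcal/mol at B3LYP-D3(BJ)/6-31G(d), 21.5 kcal/mol at M06-2X/6-31G(d), 22.3 kcal/mol at ωB97X-D/def2-SVP and 20.4 kcal/mol at ωB97M-V/def2-TZVP. The blind forecast of 24.0 kcal/mol for the barrier in electronic energy above the minimum at the reactant end of the path at ωB97M-V/def2-TZVP//B3LYP-D3(BJ)/def2-SVP in the gas phase lies 3.6 kcal/mol over the calculated value.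

And where does the step end? It comes with a -3.6 kcal/mol reaction energy in electronic energy between the minima at the two ends of the path at ωB97M-V/def2-TZVP//B3LYP-D3(BJ)/def2-SVP in the gas phase.

Does a surrounding medium touch the climb? Going from the gas phase to the SMD (solvation model based on density) continuum model of acetonitrile at B3LYP-D3(BJ)/def2-SVP, in electronic energy, lowers the barrier, counted from the reactant at its lowest located minimum, by 2.3 kcal/mol. Ask the same for the second medium: going from the gas phase to the SMD (solvation model based on density) continuum model of toluene at B3LYP-D3(BJ)/def2-SVP, in electronic energy, lowers the barrier, counted from the reactant at its lowest located minimum, by 1.4 kcal/mol.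

Turn now to the new bond itself. The optimised product has N9-N1 measuring 1.35 Å at the product end of the path. The saddle point has N9-N1 measuring 1.97 Å at the transition state. The forecast of 2.00 Å for N9-N1 is 0.03 Å longer than the calculated value and counts as a hit.

For the electronic picture you need one definition: by bond order is meant the Wiberg bond order in the IAO basis, by charge the IAO charge, at B3LYP-D3(BJ)/def2-SVP. Watch the two atoms of the new bond. You can set N9 with a charge of -0.31 e at the reactant end of the path beside N9 with a charge of -0.17 e at the transition state. In the same way, take N1 with a charge of -0.12 e at the reactant end of the path beside N1 with a charge of -0.07 e at the transition state.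

How far have the bonds come at the saddle point? The structure there carries N9-N1 with a bond order of 0.45, C7-N3 with a bond order of 1.20 and N8-N1 with a bond order of 2.09. N9-N1 stands at 37% of its change in bond order. The blind forecast that the transition state would be central does not hold: the transition state is early.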